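Question: two substituted pyrroles close the same bond across the ring and differ in one group only; what does that group do to the barrier and to the transition state?

Start from the drawn structures. The hydroxy member is `N[c:6]1[c:7](O)[cH:4][nH][c:8]1O` and gives `N[C:6]1=[C:7](O)[CH:4]2N[C:8]12O`; the methyl member is `C[c:7]1[c:6](N)[c:8](O)[nH][cH:4]1` and gives `C[C:7]1=[C:6](N)[C:8]2(O)N[CH:4]12`. In both, C8 and C4 are the two ring carbons joined to the ring nitrogen, and C8-C4 forms. C8 bears a hydroxyl group, C4 a hydrogen, C6 an amino group. The product as drawn has a three-membered ring holding the nitrogen, fused to a four-membered carbon ring. The group that varies sits on C7. C7 takes no part in the new bond; it is bonded to C4 on one side and to C6 on the other, next to a reacting atom.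

The forecaster reasoned that a hydroxyl group on C7 would act as a donor into a ring that already bears several donors. It thought that such a reactant would be somewhat destabilised and would have weaker cyclic delocalisation to give up on the way to the transition state. The forecaster expected the oxygen on C7 to conjugate with the double bond developing between C6 and C7 and with the amino group on C6. A methyl group, it argued, would give only weak help. The forecaster therefore expected the hydroxy member to have the lower barrier, with a gap that would be narrow.

A word on conventions: unless something else is named, an energy here is an electronic energy at ωB97M-V/def2-TZVP on geometries from B3LYP-D3(BJ)/def2-SVP in the gas phase, and a barrier is counted from the minimum at the reactant end of the path. On the order of the two members, the blind forecast that the hydroxy member would have the lower barrier holds: the barrier in electronic energy above the minimum at the reactant end of the path at ωB97M-V/def2-TZVP//B3LYP-D3(BJ)/def2-SVP in the gas phase for the methyl member, 93.0 kcal/mol, is higher than that for the hydroxy member, 82.8 kcal/mol. Set side by side, the barrier in electronic energy above the minimum at the reactant end of the path at ωB97M-V/def2-TZVP//B3LYP-D3(BJ)/def2-SVP in the gas phase of the hydroxy member lies 10.2 kcal/mol below that of the methyl member. As to the size of that difference, the blind forecast of 2.0 kcal/mol for the gap by which the hydroxy member would lie below the other, both barriers taken in electronic energy above the minimum at the reactant end of the path at ωB97M-V/def2-TZVP//B3LYP-D3(BJ)/def2-SVP in the gas phase, came out 8.2 kcal/mol too small.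

Now the transition states. On the path from reactant to product, the transition state is central in both members. The bond to ask about is the new one, C8-C4, with C4 standing next to the varied carbon. In the optimised saddle points, C8-C4 at the transition state of the methyl member, 1.98 Å, is longer than that bond at the transition state of the hydroxy member, 1.88 Å. Where the step ends comes next: the reaction energy in electronic energy between the minima at the two ends of the path at ωB97M-V/def2-TZVP//B3LYP-D3(BJ)/def2-SVP in the gas phase for the hydroxy member, 65.4 kcal/mol, is lower than that for the methyl member, 66.7 kcal/mol.

Does the C8-C4 distance at the transition state go along with the barrier in this pair?

In this pair the lower barrier in electronic energy above the minimum at the reactant end of the path at ωB97M-V/def2-TZVP//B3LYP-D3(BJ)/def2-SVP in the gas phase goes with the shorter C8-C4 distance at the transition state.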